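`COc1cccc(/[CH:8]=[CH:2]/[CH2:3][N:7]=[N+:4]=[N-:6])c1>>COc1cccc([C@H:8]([CH:2]=[CH2:3])[N:6]=[N+:4]=[N-:7])c1`

`CC(C)(C)/[CH:8]=[CH:2]/[CH2:3][N:7]=[N+:4]=[N-:6]>>CC(C)(C)[C@@H:8]([CH:2]=[CH2:3])[N:6]=[N+:4]=[N-:7]`

Each of the two reactions drawn here, read from left to right, is a [3,3]-sigmatropic shift of an allylic azide (Winstein rearrangement).

The 3-methoxyphenyl member and the tert-butyl member share the same reacting chain: three carbons, C8, C2 and C3, with a double bond between C8 and C2, and C3 a methylene group carrying the azide through N7. The azide runs N7, N4, N6, with N4 in the middle and N6 at the free end. In both reactions, N6-C8 forms and N7-C3 breaks in the same step. C2-C8 drops to a single bond, and C3-C2 rises to a double bond. N6 is now the nitrogen on carbon, and N7 is the free end of the azide.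

The one group that is changed sits directly on C8, the atom that gains the new bond to nitrogen. In the 3-methoxyphenyl member, C8 carries a benzene ring with a methoxy group at ring position three, counted from the ring carbon joined to C8. In the tert-butyl member, C8 carries a carbon with three methyl groups on it. Each starting material is a primary allylic azide with its double bond drawn trans. Each product is a secondary allylic azide: C8 bears hydrogen, the azide, the changed group and a vinyl group made of C2 and C3.

No lower barrier is named where the two lie within 1.0 kcal/mol; the two barriers have the same kind of zero: the reactant at its lowest located minimum; the kind of energy and the medium stay the same throughout: electronic energy, in the gas phase; no structure is optimised anew for either level: the geometries are those of B3LYP-D3(BJ)/def2-SVP.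

The 3-methoxyphenyl member's barrier stands at 29.1 kcal/mol and the tert-butyl member's at 26.9 kcal/mol at M06-2X/def2-TZVP: the two lie 2.2 kcal/mol apart, and the tert-butyl member has the lower barrier.

At ωB97M-V/def2-TZVP the calculation gives 28.0 kcal/mol for the 3-methoxyphenyl member and 26.3 kcal/mol for the tert-butyl member; between the two lies a gap of 1.7 kcal/mol, the tert-butyl member being the lower.

The change from M06-2X/def2-TZVP to ωB97M-V/def2-TZVP moves the 3-methoxyphenyl member's barrier by -1.1 kcal/mol and the tert-butyl member's by -0.6 kcal/mol; with its sign, as the tert-butyl member's barrier less the 3-methoxyphenyl member's, the gap reads -2.2 kcal/mol and then -1.7 kcal/mol: a move of 0.5 kcal/mol.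

For the 107 pairs counted in this class, which 83 reactions make up, a single barrier moves by a median of 0.9 kcal/mol, the gap of a pair by a median of 0.3 kcal/mol, signs left aside; eight of ten gaps stay within 0.4 kcal/mol; 89 of the pairs have a gap that is called at M06-2X/def2-TZVP: at ωB97M-V/def2-TZVP the order is kept in 89 of these, turned round in none and too close to call in none; this pair is among those counted.

Turning to a further pair of the class, what the gap is at M06-2X/def2-TZVP serves as the estimate at ωB97M-V/def2-TZVP, and eight of ten stay within 0.4 kcal/mol of that; a single barrier is another matter: its median move, 0.9 kcal/mol, is at least twice the gap's, 0.3 kcal/mol; how true either level is lies outside these numbers.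

Here the gap moves by 0.5 kcal/mol, which is beyond the allowance of 0.4 kcal/mol; the tert-butyl member has the lower barrier at M06-2X/def2-TZVP and at ωB97M-V/def2-TZVP alike: the order holds.

How often such an estimate holds was counted on some computed cases of the class; for further cases it may hold less often.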